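`C[c:5]1[n:3][n:1](-c2ccc(Cl)cc2)[c:6](=O)[o:2]1>>C[C:5]#[N+:3][N-:1]c1ccc(Cl)cc1.O=[C:6]=[O:2]`

`C[c:5]1[n:3][n:1](-c2ccc([N+](=O)[O-])cc2)[c:6](=O)[o:2]1>>C[C:5]#[N+:3][N-:1]c1ccc([N+](=O)[O-])cc1.O=[C:6]=[O:2]`

The pair shown is made of two reactions of a single class: each time, from left to right as drawn, a loss of carbon dioxide from a 1,3,4-oxadiazol-2(3H)-one to a nitrile imine.

The 4-chlorophenyl member and the 4-nitrophenyl member both have one molecule on the left-hand side: a five-membered ring with a carbonyl oxygen, a methyl group and an aryl group attached. The ring runs C5, N3, N1, C6, O2 and closes back on C5; C5 carries the methyl group, N1 the aryl group, and C6 the carbonyl oxygen. Both have two molecules on the right-hand side. One is carbon dioxide, made of C6, O2 and the carbonyl oxygen. The other is an open chain in which C5, still carrying its methyl group, is joined to N3 and N3 to N1, with a positive charge on N3 and a negative charge on N1.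

The ring is gone on the right-hand side: C5-O2 breaks and N1-C6 breaks. Neither member joins atoms that were apart on the left-hand side. C5-N3, a double bond in the ring, is drawn as a triple bond in the chain, and C6-O2 rises to a double bond in carbon dioxide.

The one group that is changed is the aryl group on N1: 4-chlorophenyl in the 4-chlorophenyl member, 4-nitrophenyl in the 4-nitrophenyl member. On the left-hand side it sits directly on N1, a ring atom whose bond to C6 breaks; on the right-hand side it sits on the same atom, at the negative end of the chain. The chlorine or the nitro group stands further off, on the aryl carbon opposite the one bonded to N1.

Both reaction energies are defined alike: the difference between the separate, relaxed molecules of the two sides, with the left-hand side subtracted; what is compared throughout is the electronic reaction energy in the gas phase; the structures of reactants and products were optimised once, at B3LYP-D3(BJ)/def2-SVP, and both levels use them; a difference of 1.0 kcal/mol or less is too close to call; above that, the lower reaction energy is the more negative or less positive one.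

For the reaction energy at M06-2X/def2-TZVP the calculation returns 46.0 kcal/mol for the 4-chlorophenyl member and 42.7 kcal/mol for the 4-nitrophenyl member: the 4-nitrophenyl member is lower in reaction energy by 3.3 kcal/mol.

At ωB97M-V/def2-TZVP the reaction energy of the 4-chlorophenyl member is 48.9 kcal/mol and that of the 4-nitrophenyl member 46.3 kcal/mol; the difference comes to 2.6 kcal/mol, and the lower value belongs to the 4-nitrophenyl member.

The difference, the 4-nitrophenyl member's reaction energy less the 4-chlorophenyl member's, is what a formal exchange would cost or give: the 4-nitrophenyl member's reaction forwards together with the 4-chlorophenyl member's backwards.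

On going from M06-2X/def2-TZVP to ωB97M-V/def2-TZVP the reaction energy of the 4-chlorophenyl member shifts by +2.9 kcal/mol, the one of the 4-nitrophenyl member by +3.6 kcal/mol; that takes the difference from -3.3 kcal/mol to -2.6 kcal/mol: a change of 0.7 kcal/mol.

From 41 reactions of this class 86 pairs were formed and counted: a reaction energy shifts by 2.9 kcal/mol in the median, a difference by 0.2 kcal/mol (sizes only); eight in ten differences change by 0.9 kcal/mol at most; for the 59 pairs that can be ranked at M06-2X/def2-TZVP, the ranking at ωB97M-V/def2-TZVP is the same in 55, reversed in none and too close to call in 4; this pair is one of the pairs counted for the class.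

If a further pair from the class is to be judged, take the difference as it stands at M06-2X/def2-TZVP and use that value at ωB97M-V/def2-TZVP: eight pairs out of ten stay within 0.9 kcal/mol; of the 59 ranked pairs the ranking survives in 55; single reaction energies are shifted at least twice as much, 2.9 kcal/mol against 0.2 kcal/mol in the median; the counts compare one setting with the other and give no verdict on either level.

The rule, applied to this pair, misses by 0.7 kcal/mol, within the 0.9 kcal/mol allowed; and the 4-nitrophenyl member keeps the lower reaction energy from M06-2X/def2-TZVP to ωB97M-V/def2-TZVP.

How often such an estimate holds was counted on some computed cases of the class; for further cases it may hold less often.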